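`C[C:2]1([C:3](=O)O)[N:9]=[N:4]1`

Notes to self on the diazirine acid rearrangement. The bonds that change sit in a ring of three reacting atoms at the transition state: C2, C3 and N4. C3 is the carbon of the carboxylic acid group, and it moves from C2 over to N4.

The reactant is `C[C:2]1([C:3](=O)O)[N:9]=[N:4]1`. C2 carries a methyl group and the acid group, and it is tied to both nitrogens, N9 and N4, which are double bonded to each other as drawn. The drawn molecule thus holds a small ring made of C2, N9 and N4. The product is `C[C-:2]=[N+:9]=[N:4][C:3](=O)O`, an open chain: C2 has a formal negative charge, N9 a formal positive one, and the acid group now hangs on N4.

Reading the two drawings against each other gives the list. C3-N4 forms. C2-C3 breaks. C2-N4 breaks, which opens the ring of the drawn reactant. The whole change is `C[C:2]1([C:3](=O)O)[N:9]=[N:4]1>>C[C-:2]=[N+:9]=[N:4][C:3](=O)O`.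

Questions I want settled as I go along the path. Does the ring bond C2-N4 open in the same motion as the shift of the acid group, or is there an order? Where along the stretch of bond change does the transition state lie? How high is the barrier?

Conventions, said once. For energies, energies are given in electronic energy at B3LYP-D3(BJ)/def2-SVP in the gas phase, unless something else is named, and a barrier is counted from the minimum at the reactant end of the path. For bonding, the bond orders are of Wiberg's kind, in the IAO basis and the charges are IAO charges.

Start near the reactant end and look at the three changing bonds, with an eye on the gap between C3 and N4 and on the ring bond from C2 to N4. There, 4% into the stretch of the path in which the bonds change, the electronic energy at B3LYP-D3(BJ)/def2-SVP in the gas phase stands at 22.7 kcal/mol above the minimum at the reactant end of the path; C3-N4 is 2.27 Å long (bond order 0.04), C2-C3 is 1.50 Å long (0.96), C2-N4 is 1.62 Å long (0.82).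

Next thing to check, further on: how the ring bond stands against the carbon-carbon bond that holds the acid group, and how close the acid carbon has come to its new nitrogen. In the calculation, 49% into that stretch the energy stands at 54.8 kcal/mol; C3-N4 is 1.94 Å long (bond order 0.21), C2-C3 is 1.59 Å long (0.88), C2-N4 is 1.87 Å long (0.58).

Now the order question. According to the computed bond orders, along the path C2-N4 changes before C2-C3. For the new bond the same kind of statement is available: along the path C2-N4 changes before C3-N4. As for the number of stages, the path has a single stage.

Where is the top? On this path, the transition state comes at 80% of the stretch of the path in which the bonds change. In terms of progress, judged by how far the bond changes have come, the transition state is late.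

That leaves the height. The path's own level yields a barrier in electronic energy above the minimum at the reactant end of the path at B3LYP-D3(BJ)/def2-SVP in the gas phase that comes to 72.8 kcal/mol. A single point on the same geometry yields a barrier in electronic energy above the minimum at the reactant end of the path at ωB97M-V/def2-TZVP//B3LYP-D3(BJ)/def2-SVP in the gas phase that comes to 73.7 kcal/mol.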